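`C[N:1]=[N+:4]=[N-:5].N#Cc1cccc([C:6]#[CH:9])c1`

What does swapping the methyl group on N1 for a vinyl group do to this reaction?

Start with the one thing that differs. N1 bears a methyl group in one reaction, `C[N:1]=[N+:4]=[N-:5].N#Cc1cccc([C:6]#[CH:9])c1>>C[n:1]1[n:4][n:5][cH:9][c:6]1-c1cccc(C#N)c1`, and a vinyl group in the other, `C=C[N:1]=[N+:4]=[N-:5].N#Cc1cccc([C:6]#[CH:9])c1>>C=C[n:1]1[n:4][n:5][cH:9][c:6]1-c1cccc(C#N)c1`. Everything else in the two drawings is identical, down to the cyano group on the benzene ring.

Now read the drawings for what must happen. N1 forms a new bond to C6 and N5 forms a new bond to C9, so the chain of three nitrogens and the two carbons of the triple bond close up into one ring. The change therefore sits directly on an atom that gains a bond, and not on a neighbour of one.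

That leaves some open questions. How high is the barrier in each member? How far has N1-C6 come at the transition state, with the changed group on N1? How far has N5-C9, the other new bond, come? And where does each step end?

Take the barrier. What follows is electronic energy at ωB97M-V/def2-TZVP on geometries from B3LYP-D3(BJ)/def2-SVP in the gas phase, with each barrier counted from the separated molecules, wherever nothing else is named. From the methyl member to the vinyl member the barrier in electronic energy above the separated molecules at ωB97M-V/def2-TZVP//B3LYP-D3(BJ)/def2-SVP in the gas phase goes up by 1.1 kcal/mol, from 18.7 kcal/mol to 19.8 kcal/mol.

Next, look inside each transition state. Here the bond orders are of Wiberg's kind, in the IAO basis and the charges are IAO charges, at B3LYP-D3(BJ)/def2-SVP. The transition state is early in both members. Begin with N1-C6, the bond on the changed atom, and then take N5-C9. N5-C9 and N1-C6 are about equally far along at the transition state of the methyl member. Placing the vinyl member beside the methyl member, the two members are about the same in the share of its change in bond order that N1-C6 has made, the share of its change in bond order that N5-C9 has made, the charge on C6 and the charge on C9, all at the transition state.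

That brings us to the two nitrogens at the ends of the chain. At the changed atom the calculation has N1 with a charge of -0.20 e at the transition state of the methyl member and N1 with a charge of -0.18 e at the transition state of the vinyl member. Then comes the terminal nitrogen that meets C9, where the two members show N5 with a charge of -0.15 e at the transition state of the methyl member and N5 with a charge of -0.13 e at the transition state of the vinyl member.

Where does each step end, once the ring is closed? The reaction energy in electronic energy between the separate, relaxed molecules of the two sides at ωB97M-V/def2-TZVP//B3LYP-D3(BJ)/def2-SVP in the gas phase for the methyl member, -74.2 kcal/mol, is lower than that for the vinyl member, -70.4 kcal/mol.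

Finally, for the two barriers again, the barrier in electronic energy above the separated molecules at B3LYP-D3(BJ)/def2-SVP in the gas phase for the methyl member, 13.1 kcal/mol, and that for the vinyl member, 13.5 kcal/mol, are about the same.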